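`COC(=O)[c:4]1[n:3][n:2][n:8](-c2ccc(OC)cc2)[n:6]1`

An ester group sits on the ring carbon C4, and a para-methoxyphenyl group sits on N8. The ring has five atoms: C4, N3, N2, N8 and N6. The step is drawn as `COC(=O)[c:4]1[n:3][n:2][n:8](-c2ccc(OC)cc2)[n:6]1>>COC(=O)[C:4]#[N+:6][N-:8]c1ccc(OC)cc1.[N:3]#[N:2]`. As drawn, from left to right, this step is a loss of dinitrogen from a 2,5-disubstituted tetrazole to a nitrile imine. Two bonds break, C4-N3 and N8-N2, and N2 leaves with N3 as dinitrogen. What remains of the ring, C4, N6 and N8, is `COC(=O)C#[N+][N-]c1ccc(OC)cc1`.

What would one expect from these structures? The forecaster reasoned that opening the ring would cost energy before any return came from the triple bond of dinitrogen. The forecaster argued that the ester group would lower the energy of the late part of the path. The forecaster expected the para-methoxyphenyl group to stabilise the dipole and trim the barrier. The forecaster also expected the strong bond in dinitrogen and the conjugated dipole to repay the lost ring bonds incompletely, so the products should sit above the reactant.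

How high is the saddle point? For the energies that follow, the level is ωB97M-V/def2-TZVP//B3LYP-D3(BJ)/def2-SVP in the gas phase and the energies are given in electronic energy, unless something else is named; a barrier is counted from the reactant at its lowest located minimum. The calculation arrives at a barrier in electronic energy above the reactant at its lowest located minimum at ωB97M-V/def2-TZVP//B3LYP-D3(BJ)/def2-SVP in the gas phase that comes to 45.6 kcal/mol. The blind forecast of 37.0 kcal/mol for the barrier in electronic energy above the reactant at its lowest located minimum at ωB97M-V/def2-TZVP//B3LYP-D3(BJ)/def2-SVP in the gas phase lies 8.6 kcal/mol under the calculated value.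

What happens to that number when the kind of energy changes? Adding the vibrations' ground state leaves a barrier in electronic energy with zero-point energy above the reactant at its lowest located minimum at ωB97M-V/def2-TZVP//B3LYP-D3(BJ)/def2-SVP in the gas phase that comes to 41.7 kcal/mol. The next kind along the way is a barrier in enthalpy above the reactant at its lowest located minimum at ωB97M-V/def2-TZVP//B3LYP-D3(BJ)/def2-SVP in the gas phase that comes to 42.6 kcal/mol. Then comes a barrier in free energy (harmonic, 1 atm) above the reactant at its lowest located minimum at ωB97M-V/def2-TZVP//B3LYP-D3(BJ)/def2-SVP in the gas phase that comes to 40.2 kcal/mol. A change of standard state gives a barrier in free energy (harmonic, 1 M) above the reactant at its lowest located minimum at ωB97M-V/def2-TZVP//B3LYP-D3(BJ)/def2-SVP in the gas phase that comes to 40.2 kcal/mol.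

The treatment of low modes after Grimme gives each vibration an entropy between that of a harmonic oscillator and that of a free rotor, the softer the vibration the closer to the rotor, while zero-point energy and enthalpy stay harmonic. This treatment yields a barrier in free energy (low modes after Grimme, 1 atm) above the reactant at its lowest located minimum at ωB97M-V/def2-TZVP//B3LYP-D3(BJ)/def2-SVP in the gas phase that comes to 40.7 kcal/mol. With the other standard state it yields a barrier in free energy (low modes after Grimme, 1 M) above the reactant at its lowest located minimum at ωB97M-V/def2-TZVP//B3LYP-D3(BJ)/def2-SVP in the gas phase that comes to 40.7 kcal/mol.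

And if the geometries stay and the method changes? With the saddle point and the minima on both sides kept as optimised at B3LYP-D3(BJ)/def2-SVP, the barrier in electronic energy above the reactant at its lowest located minimum in the gas phase comes to 36.4 kcal/mol at B3LYP-D3(BJ)/def2-SVP, 43.6 kcal/mol at M06-2X/6-311+G(d,p), 45.3 kcal/mol at PBE0-D3(BJ)/def2-SVP and 45.6 kcal/mol at ωB97M-V/def2-TZVP. Set against the geometry's own method, going from B3LYP-D3(BJ)/def2-SVP to M06-2X/6-311+G(d,p)//B3LYP-D3(BJ)/def2-SVP, in electronic energy in the gas phase, raises the barrier, counted from the reactant at its lowest located minimum, by 7.2 kcal/mol. In the same comparison, going from B3LYP-D3(BJ)/def2-SVP to PBE0-D3(BJ)/def2-SVP//B3LYP-D3(BJ)/def2-SVP, in electronic energy in the gas phase, raises the barrier, counted from the reactant at its lowest located minimum, by 8.9 kcal/mol.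

What does a continuum around the molecule do? Of the four settings, the first is this: going from the gas phase to a conductor-like polarizable continuum model of toluene at B3LYP-D3(BJ)/def2-SVP, in electronic energy, raises the barrier, counted from the reactant at its lowest located minimum, by 1.8 kcal/mol. Next, going from the gas phase to the SMD (solvation model based on density) continuum model of toluene at B3LYP-D3(BJ)/def2-SVP, in electronic energy, raises the barrier, counted from the reactant at its lowest located minimum, by 2.6 kcal/mol. Then, going from the gas phase to a conductor-like polarizable continuum model of acetonitrile at B3LYP-D3(BJ)/def2-SVP, in electronic energy, raises the barrier, counted from the reactant at its lowest located minimum, by 3.3 kcal/mol. Finally, going from the gas phase to the SMD (solvation model based on density) continuum model of acetonitrile at B3LYP-D3(BJ)/def2-SVP, in electronic energy, raises the barrier, counted from the reactant at its lowest located minimum, by 4.5 kcal/mol.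

Where does the step lead? The path ends with a reaction energy in electronic energy between the minima at the two ends of the path at ωB97M-V/def2-TZVP//B3LYP-D3(BJ)/def2-SVP in the gas phase that comes to 18.1 kcal/mol. The same path shows a reaction energy in electronic energy between the minima at the two ends of the path at B3LYP-D3(BJ)/def2-SVP in the gas phase that comes to 15.2 kcal/mol. The calculation also holds a reaction energy in electronic energy between the separate, relaxed molecules of the two sides at ωB97M-V/def2-TZVP//B3LYP-D3(BJ)/def2-SVP in the gas phase that comes to 20.4 kcal/mol. The blind forecast of 9.0 kcal/mol for the reaction energy in electronic energy between the separate, relaxed molecules of the two sides at ωB97M-V/def2-TZVP//B3LYP-D3(BJ)/def2-SVP in the gas phase lies 11.4 kcal/mol under the calculated value.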